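`C/[C:3](N)=[N:8]\[C:6](C)=[CH:9]\O`

One bond has to be made here, C3-C9, and it closes a ring. Nothing is cut loose. The other three changes are shifts of bond order along the chain that links the two ends: C3-N8 drops to a single bond, C6-N8 rises to a double bond, and C6-C9 drops to a single bond.

The starting material is `C/[C:3](N)=[N:8]\[C:6](C)=[CH:9]\O`, an open chain. C3 carries a methyl group and an amino group and is doubly bonded to N8. N8 is singly bonded to C6, which carries a methyl group of its own and is doubly bonded to C9. C9 bears the hydroxyl group and one hydrogen. The product is `C[C:3]1(N)[N:8]=[C:6](C)[CH:9]1O`. Its ring has four members: C3, N8, C6 and C9. In it C3 has four single bonds, to its methyl group, to the amino group, to N8 and to C9. The only double bond left in the ring runs from N8 to C6. The reacting atoms at the transition state are the same four, so the ring of the transition state is the ring of the product.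

Reading this as someone who wants to make the four-membered ring, I have three questions. How high is the barrier? Where on the way does the transition state lie? Do the four bond changes come in one go or in separate stages?

Two conventions are needed to follow the path. On energies, barriers are counted from the minimum at the reactant end of the path; unless something else is named they are given in electronic energy, in the gas phase, at B3LYP-D3(BJ)/def2-SVP. On bonds, by bond order is meant the Wiberg bond order in the IAO basis.

The thing to watch is the gap between the two chain ends, C3 and C9, and what the molecule has paid in energy at each place. At the reactant end the calculation finds that at 1% of the stretch of the path in which the bonds change the electronic energy at B3LYP-D3(BJ)/def2-SVP in the gas phase is 17.4 kcal/mol above the minimum at the reactant end of the path, with C3-C9 at 2.50 Å (bond order 0.09).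

The next thing to ask is where the top lies. According to the calculation, the transition state comes at 50% of the stretch of the path in which the bonds change. In terms of the bonds themselves, judged by how far the bond changes have come, the transition state is central. For the new bond the calculation finds that C3-C9 is half changed at 51% of the stretch of the path in which the bonds change.

Now the height. The calculation gives a barrier of 34.5 kcal/mol in electronic energy above the minimum at the reactant end of the path at B3LYP-D3(BJ)/def2-SVP in the gas phase. On the same geometries the second method gives a barrier of 32.8 kcal/mol in electronic energy above the minimum at the reactant end of the path at ωB97M-V/def2-TZVP//B3LYP-D3(BJ)/def2-SVP in the gas phase.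

As for the sequence of the four changes, along the path the bonds change in one stage.

Beyond the top, the same distance between the chain ends is the thing to check again, on the product side. There the calculation finds that at 75% of the stretch of the path in which the bonds change the electronic energy at B3LYP-D3(BJ)/def2-SVP in the gas phase is 27.4 kcal/mol above the minimum at the reactant end of the path, with C3-C9 at 1.79 Å (bond order 0.76).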